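In `COC(=O)[N:7]=[N+:6]=[N-:9].COC[CH:4]=[CH2:3]>>COC[C@@H:4]1[N:7](C(=O)OC)[N:6]=[N:9][CH2:3]1`, the bonds that have to be made are N7-C4 and N9-C3. The step drawn here, read from left to right, is a 1,3-dipolar cycloaddition of an azide to an alkene. The azide is `COC(=O)[N:7]=[N+:6]=[N-:9]`, methyl azidoformate: N7 carries the methoxycarbonyl group through its carbonyl carbon, N6 is the central nitrogen with the formal positive charge, and N9 is the terminal nitrogen with the formal negative charge. The alkene is `[CH2:3]=[CH:4]COC`, allyl methyl ether, whose double bond runs between C4 and C3. C3 is a methylene end with two hydrogens, and C4 carries one hydrogen and a methoxymethyl group. The new bond N7-C4 joins the nitrogen bearing the methoxycarbonyl group to the substituted alkene carbon, and the new bond N9-C3 joins the terminal nitrogen to the methylene end. C4-C3 drops to a single bond, and N7-N6 drops to a single bond. Both formal charges are gone in the product `COC[C@H:4]1[CH2:3][N:9]=[N:6][N:7]1C(=O)OC`, a triazoline whose five-membered ring runs N7, N6, N9, C3, C4. C4 is drawn as a stereocentre with one configuration. The structures are the gas-phase ones throughout, and a solvent model is laid on them in single-point calculations; one level serves throughout, B3LYP-D3(BJ)/def2-SVP, and the energies are electronic; each barrier stands above the separated molecules. This step's barrier stands at 12.3 kcal/mol in a conductor-like polarizable continuum model of acetonitrile and at 10.7 kcal/mol in the SMD (solvation model based on density) continuum model of acetonitrile: the change of model shifts the barrier by -1.6 kcal/mol. With 647 steps of this class counted, the same change of model shifts the barrier by -1.4 kcal/mol in the median, and by -1.7 kcal/mol to -1.0 kcal/mol in eight of ten; this step is one of the counted; it lies within that span. As for a further step of this class, take 1.4 kcal/mol off its barrier in the conductor-like model of acetonitrile to estimate the one in the SMD model of acetonitrile, in most cases within 0.4 kcal/mol, the span's greatest distance from the median; that margin is on the change of model alone. Taking this step as the case, 12.3 kcal/mol less 1.4 kcal/mol is 10.9 kcal/mol; the calculation in the SMD model of acetonitrile gives 10.7 kcal/mol, a distance of 0.2 kcal/mol, inside the margin; had nothing been taken off, 1.6 kcal/mol would lie between the two.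

How often such an estimate holds was counted on some computed cases of the class; for further cases it may hold less often.

On the same geometries the more reliable ωB97M-V/def2-TZVP puts this step's gas-phase barrier 7.5 kcal/mol higher than B3LYP-D3(BJ)/def2-SVP does.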